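`Cl[C:9](/[CH:8]=[CH:11]\[CH:1]=[CH:4]/[CH:6]=[CH2:7])=[CH2:2]`

The one bond to be made is C7-C2, and no bond is drawn as breaking: `Cl[C:9](/[CH:8]=[CH:11]\[CH:1]=[CH:4]/[CH:6]=[CH2:7])=[CH2:2]>>Cl/[C:9]1=[CH:8]/[CH:11]=[CH:1]\[CH:4]=[CH:6]/[CH2:7][CH2:2]1`. The labels run along the chain as C2, C9, C8, C11, C1, C4, C6, C7, so the new bond joins the two methylene ends and closes a ring. The product is an eight-membered ring. C9-C2, C11-C8, C4-C1 and C7-C6 each drop to a single bond, and C8-C9, C1-C11 and C6-C4 each rise to a double bond. The chlorine atom stands on C9, directly bonded to C2, while C7 bears only hydrogen atoms beside its link to C6. As drawn, from left to right, this step is an 8 pi electrocyclic ring closure of an octatetraene. The overall barrier would be counted from the lowest conformer of the tetraene; the reactant end of the computed path is a coiled form of the chain that lies above that conformer, so the barrier given below, counted from that end, is smaller and is not the overall barrier of the reaction.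

Several questions are open. How close are the two methylene carbons at the transition state? How far has the new bond come there? Do the chlorine-bearing end and the plain end of the chain differ in their bond orders? At the transition state the optimised structure has a C7-C2 distance of 2.38 Å at the transition state, and the path finishes with a C7-C2 distance of 1.53 Å at the product end of the path. In what comes next, the bond orders are of Wiberg's kind, in the IAO basis and the charges are IAO charges, at B3LYP-D3(BJ)/def2-SVP. The forming bond shows a bond order of 0.27 for C7-C2 at the transition state, and C7-C2 stands at 22% of its change in bond order. The saddle point is early, and the path has a single stage. The terminal pair of drawn double bonds shows a bond order of 1.58 for C7-C6 at the transition state and a bond order of 1.56 for C9-C2. The inner pair of drawn double bonds shows a bond order of 1.53 for C4-C1 and a bond order of 1.53 for C11-C8. The drawn single bonds of the chain show a bond order of 1.31 for C6-C4, a bond order of 1.31 for C1-C11 and a bond order of 1.28 for C8-C9.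

Does charge pass from one methylene end to the other as they meet? One end carries a charge of -0.25 e on C7 at the reactant end of the path and then a charge of -0.24 e on C7 at the transition state. The other end carries a charge of -0.28 e on C2 at the reactant end of the path and then a charge of -0.26 e on C2 at the transition state.

How high is the barrier, and where does the step end? Energies are given in enthalpy at ωB97M-V/def2-TZVP//B3LYP-D3(BJ)/def2-SVP in the gas phase and a barrier is counted from the minimum at the reactant end of the path, unless something else is named. The calculation assigns the step a barrier of 4.3 kcal/mol in enthalpy above the minimum at the reactant end of the path at ωB97M-V/def2-TZVP//B3LYP-D3(BJ)/def2-SVP in the gas phase. The step ends in the ring `Cl/C1=C/C=C\C=C/CC1`, with a reaction energy of -25.6 kcal/mol in enthalpy between the minima at the two ends of the path at ωB97M-V/def2-TZVP//B3LYP-D3(BJ)/def2-SVP in the gas phase.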